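Two bonds have to be made in `COC(=O)[CH:5]=[N+:1]=[N-:2].CN(C)[C:6]#[N:3]>>COC(=O)[C@H:5]1[N:1]=[N:2][N:3]=[C:6]1N(C)C`: C5-C6 and N2-N3. No bond is drawn as breaking outright, and nothing leaves: every atom of both reactants stands in the product.

Reading the left side. In the diazo compound `COC(=O)[CH:5]=[N+:1]=[N-:2]`, C5 carries one hydrogen and the methyl ester group, and the chain runs C5, N1, N2, with the formal plus on N1 and the formal minus on N2. In the nitrile `CN(C)[C:6]#[N:3]`, C6 carries the dimethylamino group and is joined to N3 by a triple bond. C5 and N2 are the two ends of the chain, and C6 and N3 are the two ends of the triple bond, so the new links join end to end.

Now the right side. In `COC(=O)[C@H:5]1[N:1]=[N:2][N:3]=[C:6]1N(C)C` a ring of five atoms has closed, with the three nitrogens in a row, N1, N2, N3, and the two carbons C5 and C6 bonded to each other. C5-N1 drops to a single bond. C6-N3 is drawn triple on the left and double on the right. N1-N2 is drawn double on both sides, and the formal charges are gone from the drawing. The hydrogen and the ester group stay on C5, and the dimethylamino group stays on C6.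

The step drawn here, read from left to right, is a 1,3-dipolar cycloaddition of a diazo compound to a nitrile.

Bookkeeping, for when I reread this: unless something else is named, an energy here is an electronic energy at B3LYP-D3(BJ)/def2-SVP in the gas phase, and a barrier is counted from the complex of the two partners. Also, the bond orders are of Wiberg's kind, in the IAO basis. The path runs in one stage.

The atoms to watch are the pairs C5, C6 and N2, N3, so look at them on the way up: at 26% of the stretch of the path in which the bonds change the electronic energy at B3LYP-D3(BJ)/def2-SVP in the gas phase is 26.8 kcal/mol above the complex of the two partners, with C5-C6 at 2.25 Å (bond order 0.22), N2-N3 at 2.27 Å (0.17).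

Where does the transition state lie? The transition state lies at 39% of the stretch of the path in which the bonds change.

How high does it stand? The calculation gives a barrier in electronic energy above the complex of the two partners at B3LYP-D3(BJ)/def2-SVP in the gas phase that comes to 29.1 kcal/mol. Right beside it goes a barrier in electronic energy above the complex of the two partners at ωB97M-V/def2-TZVP//B3LYP-D3(BJ)/def2-SVP in the gas phase that comes to 30.5 kcal/mol.

How far have the bond changes come at that saddle point? Judged by how far the bond changes have come at the transition state, 35% on average (under 40% early, over 60% late), the transition state is early; the per cent of the stretch says where it lies on the way, which is another measure.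

Now C5, C6 and N2, N3 once more, on the other side of the saddle point: at 49% of the stretch of the path in which the bonds change the electronic energy at B3LYP-D3(BJ)/def2-SVP in the gas phase is 27.7 kcal/mol above the complex of the two partners, with C5-C6 at 1.95 Å (bond order 0.54), N2-N3 at 2.08 Å (0.45).

The point at 49% of that stretch is not the path's end: its energy stands 35.9 kcal/mol above the minimum at the product end of the path.

The step as drawn comes with a -8.2 kcal/mol reaction energy in electronic energy between the minima at the two ends of the path at B3LYP-D3(BJ)/def2-SVP in the gas phase.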